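Which bonds change when peracetic acid meets this alkene, and how high is the barrier for the oxygen transfer?

Start from the drawing, `C[C:9](CO)=[CH2:10].C[C:3](=[O:1])[O:5][OH:6]>>C[C@@:9]1(CO)[CH2:10][O:6]1.C[C:3]([OH:1])=[O:5]`. On the alkene, C9 carries a methyl group and a hydroxymethyl group, and C10 is the unsubstituted methylene end of the double bond. The hydroxyl group sits on the carbon next to C9, and no bond at its oxygen changes in this step. On the peracetic acid, C3 carries a methyl group, a doubly bonded O1 and a singly bonded O5. O5 is joined to O6, and O6 carries H6, so a chain runs from C3 through two oxygens to a hydrogen.

Now set the two sides against each other. The drawn epoxide holds a three-membered ring of two carbons and one oxygen. Its oxygen is O6, which comes from the peroxy acid: C10-O6 forms, C9-O6 forms, and O6-O5 breaks. C10-C9 drops to a single bond. C9 now bears four different substituents: the methyl group, the hydroxymethyl group, C10 and O6.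

What remains of the peroxy acid is acetic acid. O6 does not take H6 along: O6-H6 breaks and H6-O1 forms. H6 ends up on the oxygen that was the carbonyl oxygen. Then C3-O1 drops to a single bond and O5-C3 rises to a double bond, and O1 and O5 trade roles at C3.

All of these changes belong to the same step, with one saddle point between the minima on either side. How high is that saddle point?

Energies are electronic, at B3LYP-D3(BJ)/def2-SVP; the barrier is counted from the complex of the two partners; each number in a solvent rests on single points at the gas-phase geometries and is set against the gas phase; 0.5 kcal/mol or less counts as about the same. The calculation gives the step a barrier of 18.0 kcal/mol in the gas phase. O6 is the one atom that ends up bonded to both alkene carbons. The conductor-like model lowers the barrier by 2.0 kcal/mol in acetonitrile and lowers it by 1.0 kcal/mol in toluene. C3 keeps its methyl group through the whole step. SMD lowers the barrier by 1.3 kcal/mol in acetonitrile and lowers it by 0.8 kcal/mol in toluene. The two continuum models part most for acetonitrile: SMD gives a barrier 0.7 kcal/mol higher than the conductor-like model. By charge is meant the IAO charge. The named atoms are, as drawn, C9 and C10 of the alkene, C3, O1, O5 and O6 of the peroxy acid, and H6 on O6; at them C10-O6, C9-O6 and H6-O1 form, O6-H6 and O6-O5 break, C10-C9 drops to a single bond, C3-O1 drops to a single bond, and O5-C3 rises to a double bond. At the transition state the named atoms bear 0.28 e more charge, signs aside, than at the reactant end of the path. Of every 100 steps computed alike whose named atoms bear over 0.10 e more charge, signs aside, at the transition state, acetonitrile in the conductor-like model lowers the barrier in 73, leaves it about the same in 20 and raises it in 7: this step is one of the 73 with the lower barrier; in SMD acetonitrile lowers this step's barrier.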